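Bonds to make and break, by label, in `N#Cc1ccc([C:8]#[N+:6][N-:9][C:7](c2ccccc2)=[O:5])cc1>>N#Cc1ccc(-[c:8]2[n:6][n:9][c:7](-c3ccccc3)[o:5]2)cc1`. The step drawn here, read from left to right, is a ring closure of an N-acyl nitrile imine to a 1,3,4-oxadiazole.

Left side first, for my own reference: the reactant holds an open chain of five heavy atoms, running C8, N6, N9, C7, O5. C8 is triply bonded to N6. N6 carries the formal plus charge, and its neighbour N9 carries the formal minus charge. N9 is singly bonded to C7, and C7 is a carbonyl carbon, double-bonded to O5.

Right side: the two ends of that chain are joined. C8-O5 is the new bond. No pair of bonded atoms comes apart, so the list of bonds to break, as drawn, is empty; the changes elsewhere are changes of bond multiplicity. Taking one alternating drawing of the product, C8-N6, a triple bond on the left, is a double bond on the right. C7-O5 drops to a single bond. N9-C7 rises to a double bond.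

The product is a neutral molecule with no formal charges anywhere, and its new ring, an oxadiazole, has five members.

Now the groups at the reacting atoms. C8 bears a benzene ring with a cyano group para to the point of attachment. C7 bears a plain phenyl group. Neither of these two carbons carries a hydrogen, and N6 and N9 carry no substituent at all. O5 is terminal on the left and bridges C8 and C7 on the right.

By reaction energy is meant the difference between the reactant and the product, each at its lowest located minimum; all energies are electronic energies in the gas phase; one set of geometries, optimised at B3LYP-D3(BJ)/def2-SVP, serves both levels. At M06-2X/def2-TZVP this step's reaction energy is -38.9 kcal/mol; at ωB97M-V/def2-TZVP it is -42.3 kcal/mol: a shift of -3.4 kcal/mol. Within the class, over 134 counted steps, the shift has a median of -3.3 kcal/mol, eight of ten from -3.6 kcal/mol to -3.1 kcal/mol; among those counted, this step lies inside that span. On a further step of the class, take 3.3 kcal/mol off its reaction energy at M06-2X/def2-TZVP to estimate the one at ωB97M-V/def2-TZVP, allowing 0.3 kcal/mol, that span's farthest reach from its median; it is the shift's spread that the margin measures: how near either level comes to the true value is another matter. On this step: -38.9 kcal/mol less 3.3 kcal/mol gives -42.2 kcal/mol, against -42.3 kcal/mol at ωB97M-V/def2-TZVP; the two values lie 0.1 kcal/mol apart, inside the margin.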